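Here is today's step, and I want you to read it straight from the structures: `c1coc([C:10]2=[CH:12][CH2:1][CH2:7][CH:4]=[CH:8]2)c1.N#C/[CH:5]=[CH:13]/C#N>>c1coc(-[c:10]2[cH:8][cH:4][cH:7][cH:1][cH:12]2)c1.N#C[CH2:5][CH2:13]C#N`.

Which bonds have to be made and broken? The bonds H1-C5 and H7-C13 form. The bonds H1-C1 and C7-H7 break. Where do you find these atoms? H1 is bonded to C1 and H7 to C7, and C1 and C7 are neighbours in the six-membered ring of `[CH:4]1=[CH:8][C:10](c2ccco2)=[CH:12][CH2:1][CH2:7]1`, the ring that bears the furan ring on C10. The receiving carbons, C5 and C13, are the two ends of the double bond in `N#C/[CH:5]=[CH:13]/C#N`, and each of them carries a cyano group. C5-C13 drops to a single bond. On the right of the arrow you read `c1ccc(-c2ccco2)cc1` and `N#CCCC#N`.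

The step drawn here, read from left to right, is a transfer of two hydrogens from a dihydroarene to an alkene, drawn as one step.

Where does the geometry come from? The saddle point and the minima on both sides were optimised at B3LYP-D3(BJ)/def2-SVP, and every other level you meet today is a single point on those structures. For this case, barriers are counted from the separated molecules; unless something else is named they are given in electronic energy, in the gas phase, at B3LYP-D3(BJ)/def2-SVP. Now you have three questions in front of you. How high is the barrier at the geometry's own level? What do the other levels give for this saddle point? And what do they give for the reaction energy?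

Start at home: the calculation arrives at a barrier of 18.1 kcal/mol in electronic energy above the separated molecules at B3LYP-D3(BJ)/def2-SVP in the gas phase. Now take the two levels that differ from the geometry's own level in the basis set alone. One of these single points yields a barrier of 20.0 kcal/mol in electronic energy above the separated molecules at B3LYP-D3(BJ)/6-31G(d)//B3LYP-D3(BJ)/def2-SVP in the gas phase. The other comes to a barrier of 21.2 kcal/mol in electronic energy above the separated molecules at B3LYP-D3(BJ)/def2-TZVP//B3LYP-D3(BJ)/def2-SVP in the gas phase. What about the three levels that remain? With the basis set of the geometry's own level, you read a barrier of 25.8 kcal/mol in electronic energy above the separated molecules at B3LYP/def2-SVP//B3LYP-D3(BJ)/def2-SVP in the gas phase. The next two levels differ from home in both parts of their names. One of them brings a barrier of 26.7 kcal/mol in electronic energy above the separated molecules at M06-2X/6-31G(d)//B3LYP-D3(BJ)/def2-SVP in the gas phase. The other delivers a barrier of 25.7 kcal/mol in electronic energy above the separated molecules at ωB97X-D/6-311+G(d,p)//B3LYP-D3(BJ)/def2-SVP in the gas phase.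

What about the two ends of the arrow? Take the levels in the same order. At home you have a reaction energy in electronic energy between the separate, relaxed molecules of the two sides at B3LYP-D3(BJ)/def2-SVP in the gas phase that comes to -37.9 kcal/mol. Then comes a reaction energy in electronic energy between the separate, relaxed molecules of the two sides at B3LYP-D3(BJ)/6-31G(d)//B3LYP-D3(BJ)/def2-SVP in the gas phase that comes to -37.6 kcal/mol. Next stands a reaction energy in electronic energy between the separate, relaxed molecules of the two sides at B3LYP-D3(BJ)/def2-TZVP//B3LYP-D3(BJ)/def2-SVP in the gas phase that comes to -37.5 kcal/mol. After that you reach a reaction energy in electronic energy between the separate, relaxed molecules of the two sides at B3LYP/def2-SVP//B3LYP-D3(BJ)/def2-SVP in the gas phase that comes to -37.9 kcal/mol. The fifth level has a reaction energy in electronic energy between the separate, relaxed molecules of the two sides at M06-2X/6-31G(d)//B3LYP-D3(BJ)/def2-SVP in the gas phase that comes to -39.2 kcal/mol. The sixth closes the series with a reaction energy in electronic energy between the separate, relaxed molecules of the two sides at ωB97X-D/6-311+G(d,p)//B3LYP-D3(BJ)/def2-SVP in the gas phase that comes to -38.7 kcal/mol.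

Back to the barrier: how far does each single point stand from home? Go through the levels once more, basis sets again at the front. Set against B3LYP-D3(BJ)/def2-SVP, B3LYP-D3(BJ)/6-31G(d)//B3LYP-D3(BJ)/def2-SVP raises the barrier, counted from the separated molecules, by 1.9 kcal/mol, both in electronic energy in the gas phase. With the other basis set, set against B3LYP-D3(BJ)/def2-SVP, B3LYP-D3(BJ)/def2-TZVP//B3LYP-D3(BJ)/def2-SVP raises the barrier, counted from the separated molecules, by 3.1 kcal/mol, both in electronic energy in the gas phase. Now the third level of the series: set against B3LYP-D3(BJ)/def2-SVP, B3LYP/def2-SVP//B3LYP-D3(BJ)/def2-SVP raises the barrier, counted from the separated molecules, by 7.7 kcal/mol, both in electronic energy in the gas phase. Two levels remain for you. Set against B3LYP-D3(BJ)/def2-SVP, M06-2X/6-31G(d)//B3LYP-D3(BJ)/def2-SVP raises the barrier, counted from the separated molecules, by 8.6 kcal/mol, both in electronic energy in the gas phase. Finally, set against B3LYP-D3(BJ)/def2-SVP, ωB97X-D/6-311+G(d,p)//B3LYP-D3(BJ)/def2-SVP raises the barrier, counted from the separated molecules, by 7.6 kcal/mol, both in electronic energy in the gas phase.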